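`CC(=O)c1ccc([C@H:9]2[CH:4]=[CH:3][CH2:2][O:1][S@:8]2=O)cc1>>CC(=O)c1ccc(/[CH:9]=[CH:4]/[CH:3]=[CH2:2])cc1.O=[S:8]=[O:1]`

`O=[S@:8]1[O:1][CH2:2][CH:3]=[CH:4][C@H:9]1C1CCCC1>>O=[S:8]=[O:1].C1CCC(/[CH:9]=[CH:4]/[CH:3]=[CH2:2])C1`

Taken from left to right as drawn, the one reaction is a retro-hetero-Diels-Alder loss of sulfur dioxide from a sultine to a diene and so is the other.

The 4-acetylphenyl member and the cyclopentyl member both start from the same ring of six atoms, running C9, C4, C3, C2, O1, S8 and back to C9, and both give sulfur dioxide beside an open-chain diene. The left-hand side of each reaction holds one molecule, the sultine. In its ring S8 is bonded to C9 and to O1, O1 is bonded to C2, and the one double bond between ring carbons is C4-C3. The right-hand side holds two molecules. One is sulfur dioxide, made up of S8, O1 and the oxygen that S8 carries on the left-hand side. The other is the diene, a chain of four carbons from C9 to C2, with a methylene end at C2.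

Two ring bonds are gone in both reactions: C9-S8 and C2-O1. No bond joins two atoms that are unbonded on the left-hand side. C9-C4 and C3-C2 each rise to a double bond, C4-C3 drops to a single bond, and O1-S8 rises to a double bond.

The one group that changes is the group on C9: 4-acetylphenyl in the one member, cyclopentyl in the other. It sits directly on an atom whose bonds change, on both sides. On the left-hand side its carbon C9 is the ring carbon bonded to S8. On the right-hand side C9 is the diene carbon at the end opposite C2.

Lower means more negative or less positive, and a lower member is named only where the two differ by more than 1.0 kcal/mol; reactants and products keep the structures optimised at B3LYP-D3(BJ)/def2-SVP, at whichever level their energy is computed; both reaction energies are defined alike: the difference between the separate, relaxed molecules of the two sides, with the left-hand side subtracted; the reaction energies compared are electronic ones, for the gas phase.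

For the reaction energy at M06-2X/def2-TZVP the calculation returns 7.8 kcal/mol for the 4-acetylphenyl member and 9.9 kcal/mol for the cyclopentyl member, so that the 4-acetylphenyl member lies 2.1 kcal/mol lower.

At ωB97M-V/def2-TZVP the reaction energy of the 4-acetylphenyl member is 6.2 kcal/mol and that of the cyclopentyl member 7.5 kcal/mol; the 4-acetylphenyl member's reaction energy is the lower of the two, by 1.3 kcal/mol.

On paper, the cyclopentyl member's reaction forwards and the 4-acetylphenyl member's backwards add up to an exchange, whose energy is the cyclopentyl member's reaction energy less the 4-acetylphenyl member's.

From M06-2X/def2-TZVP to ωB97M-V/def2-TZVP, -1.6 kcal/mol is the shift of the 4-acetylphenyl member's reaction energy and -2.4 kcal/mol that of the cyclopentyl member's; with its sign, the difference is +2.1 kcal/mol before and +1.3 kcal/mol after the change, 0.8 kcal/mol apart.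

In this class, where 240 pairs of 221 reactions are counted, the median shift of a reaction energy is 1.9 kcal/mol in size, the median change of a difference 0.2 kcal/mol; eight in ten differences change by 0.7 kcal/mol or less; a lower member can be named at M06-2X/def2-TZVP in 108 pairs: at ωB97M-V/def2-TZVP the same member is lower in 101, the other in none, and the call is too close in 7; this pair was itself counted.

If the pair is a new one of this class, no correction is applied: the difference at M06-2X/def2-TZVP is taken over at ωB97M-V/def2-TZVP, and eight times out of ten that misses by 0.7 kcal/mol or less; in 101 of the 108 ranked pairs the lower member stays the same; the 0.2 kcal/mol of a difference compares with 1.9 kcal/mol for a reaction energy on its own: at least double; what is measured is the change of level, not the error of either level.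

Carried over unchanged, this pair's difference would be off by 0.8 kcal/mol, outside the 0.7 kcal/mol allowed; and the 4-acetylphenyl member keeps the lower reaction energy from M06-2X/def2-TZVP to ωB97M-V/def2-TZVP.

How often such an estimate holds was counted on some computed cases of the class; for further cases it may hold less often.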